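In `N#Cc1cccc([C:4]2=[CH:8][CH2:3][CH:1]=[CH:11][CH2:9]2)c1>>N#Cc1cccc(-[c:4]2[cH:8][cH:3][cH:1][cH:11][cH:9]2)c1.[H][H]` H3-H9 has to form, and H3-C3 and C9-H9 have to break. As drawn, from left to right, this step is a loss of dihydrogen from a cyclohexa-1,4-diene to an arene. The reactant is a six-membered carbon ring, running C4, C8, C3, C1, C11, C9, with drawn double bonds at C8-C4 and C11-C1. C3 and C9 are the two methylene carbons of this ring and stand opposite each other; C3 carries H3 and C9 carries H9, and each has one further hydrogen. C8, C1 and C11 bear one hydrogen each. C4 bears a benzene ring with a cyano group meta to the link. H3-C3 and C9-H9 break, and H3 and H9 leave as one molecule of dihydrogen through the new H3-H9 bond. C3-C8, C3-C1, C4-C9 and C9-C11, drawn single in the reactant, gain double-bond character, while C8-C4 and C11-C1 lose theirs. What is new in the product is a second benzene ring, in which C3 and C9 each bear one hydrogen. Barriers from the reactant at its lowest located minimum, in electronic energy, in the gas phase, on geometries optimised at B3LYP-D3(BJ)/def2-SVP. +0.1 kcal/mol: by so much this step's barrier moves from B3LYP-D3(BJ)/def2-SVP, 46.4 kcal/mol, to B3LYP-D3(BJ)/def2-TZVP, 46.5 kcal/mol. The 100 steps of its class computed alike show +0.4 kcal/mol in the median for that change, eight of ten between +0.2 kcal/mol and +0.6 kcal/mol: this step lies under the lower end of that span. The barrier at B3LYP-D3(BJ)/def2-TZVP of a next step computed alike is estimated by its barrier at B3LYP-D3(BJ)/def2-SVP with the class's median added, give or take 0.2 kcal/mol: eight of ten or more of the counted steps lay inside. If nothing is added, this step's barrier at B3LYP-D3(BJ)/def2-SVP is 0.1 kcal/mol off the one at B3LYP-D3(BJ)/def2-TZVP; the class's median added gives a sum of 46.8 kcal/mol, 0.3 kcal/mol away: outside the allowance; for this one step adding the median widens the miss. This step is itself among the 100 steps counted.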